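The bonds to be made and broken are read from the labelled reaction `C[C:7]#[N+:5][CH2-:3].CN(C)[CH:1]=[CH2:9]>>CN(C)[C@@H:1]1[C:7](C)=[N:5][CH2:3][CH2:9]1`. As drawn, from left to right, this step is a 1,3-dipolar cycloaddition of a nitrile ylide to an alkene. Two bonds form, C7-C1 and C3-C9, and none of the bonds drawn in the reactants breaks. The double bond C1-C9 of the alkene drops to a single bond. The ylide `[CH2-:3][N+:5]#[C:7]C` is a chain of four heavy atoms: a methyl group on C7, a triple bond from C7 to N5, and a single bond from N5 to the methylene carbon C3. Its formal charges are drawn as plus on N5 and minus on C3, and the molecule as a whole is neutral. C7 carries no hydrogen, and C3 carries two. The alkene `[CH2:9]=[CH:1]N(C)C` is a vinyl unit with a dimethylamino group on C1. C1 bears that nitrogen and one hydrogen, and C9 is a terminal methylene carbon with two hydrogens. The two partners are joined at both ends: C7 of the ylide pairs with C1, the carbon that bears the amino group, and C3 pairs with the unsubstituted C9. The product `C[C:7]1=[N:5][CH2:3][CH2:9][C@@H:1]1N(C)C` is a ring of five atoms, C1, C7, N5, C3 and C9, and it carries no formal charges. New in it are the bonds C7-C1 and C3-C9. C7 now bears its methyl group and a double bond to N5, which has neither hydrogen nor substituent, while C3 and C9 are neighbouring methylene carbons. C1 holds the dimethylamino group and one hydrogen, and it is the one stereocentre of the product, drawn with a single configuration. Electronic energies in the gas phase, barriers from the separated molecules; both levels on geometries from B3LYP-D3(BJ)/def2-SVP. This step's barrier is 16.2 kcal/mol at B3LYP/def2-SVP and 9.0 kcal/mol at B3LYP-D3(BJ)/def2-SVP: it moves by -7.2 kcal/mol. For that change the class's median is -7.1 kcal/mol over 102 steps computed alike; eight of ten lie between -8.1 kcal/mol and -6.3 kcal/mol; this step lies inside that span. For a next step of this class computed alike: add the class's median to the barrier at B3LYP/def2-SVP and allow for 1.0 kcal/mol: so near the sum came to the barrier at B3LYP-D3(BJ)/def2-SVP in eight of ten or more of these steps. On this step itself 16.2 kcal/mol with the median added gives 9.1 kcal/mol, 0.1 kcal/mol from the 9.0 kcal/mol at B3LYP-D3(BJ)/def2-SVP: within that allowance.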